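`C[C:9]([CH:6]=[CH2:5])=[CH2:3].CS(=O)(=O)/[CH:2]=[CH:7]/C`

Two bonds have to be made: C5-C7 forms and C3-C2 forms. None is marked as broken. Let me set the molecules down. The diene is `C[C:9]([CH:6]=[CH2:5])=[CH2:3]`. Its partner is `CS(=O)(=O)/[CH:2]=[CH:7]/C`. The product is `CS(=O)(=O)[C@@H:2]1[CH2:3][C:9](C)=[CH:6][CH2:5][C@H:7]1C`.

I walk the diene. C5 and C3 are its two methylene ends. C6 and C9 are the inner carbons, and C9 bears the methyl group. In the other molecule C2 bears the methylsulfonyl group and C7 bears a methyl group. C3 is joined to C2 in the product, so the sulfonyl carbon ends up one methylene away from C9.

Now the bonds that stay but change. C5-C6 drops to a single bond. C9-C3 drops to a single bond. C7-C2 drops to a single bond. C6-C9 rises to a double bond. That covers every change as drawn. The product is a cyclohexene.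

At the saddle point the reacting atoms form a ring of six atoms, and the approach is endo. I commit to that and move on.

How high is the saddle point? I need a convention for the energies: what follows is electronic energy at B3LYP-D3(BJ)/def2-SVP in the gas phase wherever nothing else is named, with each barrier counted from the separated molecules. The saddle point and the minima on both sides were optimised there, and every other level is a single point on those geometries. At the geometry's own level the calculation gives a barrier of 8.8 kcal/mol in electronic energy above the separated molecules at B3LYP-D3(BJ)/def2-SVP in the gas phase. The other side of the step lies at a -50.1 kcal/mol reaction energy in electronic energy between the separate, relaxed molecules of the two sides at B3LYP-D3(BJ)/def2-SVP in the gas phase.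

What does the number become at the other levels? I take them name by name.

I begin with the same basis set. There I find a barrier of 22.0 kcal/mol in electronic energy above the separated molecules at B3LYP/def2-SVP//B3LYP-D3(BJ)/def2-SVP in the gas phase. As for the shift, set against B3LYP-D3(BJ)/def2-SVP, B3LYP/def2-SVP//B3LYP-D3(BJ)/def2-SVP raises the barrier, counted from the separated molecules, by 13.1 kcal/mol, both in electronic energy in the gas phase. The reaction energy here is a -38.8 kcal/mol reaction energy in electronic energy between the separate, relaxed molecules of the two sides at B3LYP/def2-SVP//B3LYP-D3(BJ)/def2-SVP in the gas phase.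

Next, the other basis set. On the same geometries I get a barrier of 16.4 kcal/mol in electronic energy above the separated molecules at B3LYP-D3(BJ)/def2-TZVP//B3LYP-D3(BJ)/def2-SVP in the gas phase. Set against B3LYP-D3(BJ)/def2-SVP, B3LYP-D3(BJ)/def2-TZVP//B3LYP-D3(BJ)/def2-SVP raises the barrier, counted from the separated molecules, by 7.5 kcal/mol, both in electronic energy in the gas phase. With it comes a -39.0 kcal/mol reaction energy in electronic energy between the separate, relaxed molecules of the two sides at B3LYP-D3(BJ)/def2-TZVP//B3LYP-D3(BJ)/def2-SVP in the gas phase.

Now the two levels of the next name. On the first of them the result is a barrier of 7.8 kcal/mol in electronic energy above the separated molecules at PBE0-D3(BJ)/def2-SVP//B3LYP-D3(BJ)/def2-SVP in the gas phase. Set against B3LYP-D3(BJ)/def2-SVP, PBE0-D3(BJ)/def2-SVP//B3LYP-D3(BJ)/def2-SVP lowers the barrier, counted from the separated molecules, by 1.1 kcal/mol, both in electronic energy in the gas phase. On the second it is a barrier of 14.2 kcal/mol in electronic energy above the separated molecules at PBE0-D3(BJ)/def2-TZVP//B3LYP-D3(BJ)/def2-SVP in the gas phase. Set against B3LYP-D3(BJ)/def2-SVP, PBE0-D3(BJ)/def2-TZVP//B3LYP-D3(BJ)/def2-SVP raises the barrier, counted from the separated molecules, by 5.3 kcal/mol, both in electronic energy in the gas phase.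

One level is left. It returns a barrier of 18.2 kcal/mol in electronic energy above the separated molecules at M06-2X/def2-TZVP//B3LYP-D3(BJ)/def2-SVP in the gas phase. For the product side it has a -44.9 kcal/mol reaction energy in electronic energy between the separate, relaxed molecules of the two sides at M06-2X/def2-TZVP//B3LYP-D3(BJ)/def2-SVP in the gas phase. Against the geometry's own level, set against B3LYP-D3(BJ)/def2-SVP, M06-2X/def2-TZVP//B3LYP-D3(BJ)/def2-SVP raises the barrier, counted from the separated molecules, by 9.4 kcal/mol, both in electronic energy in the gas phase.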